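A: Start with the drawing, `Fc1cccc([C:3]([CH2:2][O:7][CH:1]=[CH2:6])=[CH2:4])c1`. O7 is an ether oxygen between the vinyl group, C1 and C6, and the methylene C2. C2 sits on C3, and C3 carries the fluorophenyl ring and the terminal methylene C4. The fluorine stands meta to C3 on that ring.

B: And the product?

A: `Fc1cccc([C:3](=[CH2:2])[CH2:4][CH2:6][CH:1]=[O:7])c1`. The new bond C6-C4 forms, and O7-C2 breaks. C1-O7 rises to a double bond, which makes C1 an aldehyde carbon. C2-C3 rises to a double bond. C6-C1 drops to a single bond, and C3-C4 drops to a single bond.

B: Then the reacting atoms are C6, C1, O7, C2, C3 and C4. What shape do they take at the saddle point?

A: A ring of six atoms, a chair.

B: What would someone say who had only the structures?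

A: The forecaster reasoned that the carbon-oxygen bond is the weaker one, so its stretching should run ahead of the carbon-carbon bond making. The forecaster thought that the aryl group on C3 would steady the character developing at that carbon, and that this would loosen the ether bond sooner and bring the barrier down somewhat, but the premise is mistaken: stretching that bond builds charge or radical character at the ends of the allyl unit, C2 and C4, not at its middle carbon, C3. The forecaster argued that a strong carbonyl replaces a weaker carbon-carbon double bond, so the transition state should come early. It reasoned that the shift would pass in one stage with no intermediate plateau.

B: Fine. Before you quote anything, fix the conventions.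

A: Throughout, energies are given in electronic energy at B3LYP-D3(BJ)/def2-SVP in the gas phase, unless something else is named, and a barrier is counted from the minimum at the reactant end of the path. Also, by bond order is meant the Wiberg bond order in the IAO basis, by charge the IAO charge.

B: Where do the two sigma bonds stand at the start of the stretch?

A: Look at the gap between the two methylene ends and at the ether bond: 2% into the stretch of the path in which the bonds change, the electronic energy at B3LYP-D3(BJ)/def2-SVP in the gas phase stands at 11.3 kcal/mol above the minimum at the reactant end of the path; C6-C4 is 2.67 Å long (bond order 0.05), O7-C2 is 1.47 Å long (0.88).

B: Next I want the top of the path. Where is it?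

A: In the calculation, the transition state comes at 41% of the stretch of the path in which the bonds change. The same two distances are the thing to watch there: 41% into the stretch of the path in which the bonds change, the electronic energy at B3LYP-D3(BJ)/def2-SVP in the gas phase stands at 25.0 kcal/mol above the minimum at the reactant end of the path; C6-C4 is 2.32 Å long (bond order 0.33), O7-C2 is 1.90 Å long (0.46).

B: How high is the climb, then?

A: The path's own level yields a 25.0 kcal/mol barrier in electronic energy above the minimum at the reactant end of the path at B3LYP-D3(BJ)/def2-SVP in the gas phase. On the same geometries, the second level has a 29.2 kcal/mol barrier in electronic energy above the minimum at the reactant end of the path at ωB97M-V/def2-TZVP//B3LYP-D3(BJ)/def2-SVP in the gas phase.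

B: How does that sit with the number given blind?

A: The blind forecast of 27.0 kcal/mol for the barrier in electronic energy above the minimum at the reactant end of the path at B3LYP-D3(BJ)/def2-SVP in the gas phase came out 2.0 kcal/mol too high, which counts as a hit.

B: And the location of the saddle point?

A: On that question, the blind forecast that the transition state would be early does not hold: judged by how far the bond changes have come, the transition state is central.

B: Which sigma bond goes when?

A: For the breaking bond, O7-C2 is half changed at 40% of the stretch of the path in which the bonds change. For the forming bond, C6-C4 is half changed at 53% of that stretch. Concerning the sequence, the blind forecast that O7-C2 would change before C6-C4 along the path has the numbers leaning for it: they put O7-C2 ahead, though not by enough on every measure for a firm call.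

B: That leaves the profile as a whole.

A: As to its form, the forecast that the path would run in one stage holds: the path runs in one stage.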